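Nothing here gets believed on the drawing alone. At the reactant end of the path stand two molecules, joined by no bond, and the claim about them reads from left to right: `Cl[C:7]#[N+:8][N-:9]c1ccccc1.COC(=O)O[CH:1]=[CH2:6]>>COC(=O)O[C@H:1]1[N:9](c2ccccc2)[N:8]=[C:7](Cl)[CH2:6]1`.

The step drawn here, read from left to right, is a 1,3-dipolar cycloaddition of a nitrile imine to an alkene.

So check the drawing atom by atom. In the left molecule C7 carries the chlorine and a triple bond to N8, N8 bears the positive charge, and N9 bears the negative charge and the phenyl ring. In the right molecule C1 carries the oxygen of the carbonate group and a double bond to C6, and C6 is a methylene end. Three atoms in a row, C7, N8 and N9, face two atoms of one double bond, C1 and C6. N8 stands between C7 and N9 and takes no new partner of its own.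

What must change? C7-C6 forms. N9-C1 forms. C6-C1 drops to a single bond, and C7-N8 drops from a triple to a double bond. The chlorine stays on C7, the phenyl ring stays on N9 and the carbonate oxygen stays on C1, all three as drawn on the right. The product as drawn holds a five-membered ring with two adjacent nitrogens.

That much is bookkeeping. Height and place on the path have to come from the calculation, and two conventions come with them. Unless something else is named, an energy here is an electronic energy at B3LYP-D3(BJ)/def2-SVP in the gas phase and a barrier is counted from the complex of the two partners. By bond order is meant the Wiberg bond order in the IAO basis.

Where on the path does the transition state lie? The transition state is reached at 27% of the stretch of the path in which the bonds change. How much of the bond change does that place amount to, though? Judged by how far the bond changes have come at the transition state, 17% on average (under 40% early, over 60% late), the transition state is early; the per cent of the stretch says where it lies on the way, which is another measure.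

A place on the path is only a claim until the atoms are looked at. How far apart do C7 and C6 stand on this stretch, and N9 and C1? 25% into the stretch of the path in which the bonds change, the electronic energy at B3LYP-D3(BJ)/def2-SVP in the gas phase stands at 4.2 kcal/mol above the complex of the two partners; C7-C6 is 2.40 Å long (bond order 0.19), N9-C1 is 2.59 Å long (0.13).

Distances are one thing, height another. How high is the barrier, then? The transition state carries a barrier of 4.2 kcal/mol above the complex of the two partners, in electronic energy at B3LYP-D3(BJ)/def2-SVP in the gas phase. Beside it stands a barrier of 6.9 kcal/mol above the complex of the two partners, in electronic energy at ωB97M-V/def2-TZVP//B3LYP-D3(BJ)/def2-SVP in the gas phase. The path runs in one stage.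

On the other side of the barrier, what has become of C7-C6 and N9-C1? 97% into the stretch of the path in which the bonds change, the electronic energy at B3LYP-D3(BJ)/def2-SVP in the gas phase stands at 53.0 kcal/mol below the complex of the two partners; C7-C6 is 1.53 Å long (bond order 0.99), N9-C1 is 1.61 Å long (0.88).

The point at 97% of that stretch is not the path's end: its energy stands 14.0 kcal/mol above the minimum at the product end of the path. The calculation gives a -67.0 kcal/mol reaction energy between the minima at the two ends of the path, in electronic energy at B3LYP-D3(BJ)/def2-SVP in the gas phase.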